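Student: When `CC(=O)C=C=O` meets `C#CC(F)(F)F`, which end of the triple bond goes to which end of the other molecule?

That is a good thing to ask, and the drawings take us some way towards it. Here are both molecules again, with their reacting atoms labelled: `C[C:8](=[O:5])[CH:9]=[C:3]=[O:2]` and `FC(F)(F)[C:6]#[CH:7]`. Start with the ketene partner. The acyl oxygen O5 sits on C8, and C8 also carries a methyl group. C8 is joined to C9, which carries one hydrogen, and C9 is joined to the ketene carbon C3, which bears O2. The new bonds of this molecule go to the two ends of that chain, O5 and C3. Now look at the other molecule. C6 and C7 are the two carbons of the triple bond. C6 carries the trifluoromethyl group and C7 carries a hydrogen. The two carbons are different, and either of them can bond to O5.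

That gives us a fork with two branches. On the substituted carbon at acyl oxygen path, `C[C:8](=[O:5])[CH:9]=[C:3]=[O:2].FC(F)(F)[C:6]#[CH:7]>>C[c:8]1[o:5][c:6](C(F)(F)F)[cH:7][c:3](=[O:2])[cH:9]1`, O5-C6 forms and C3-C7 forms, and the trifluoromethyl group ends up next to the ring oxygen in `Cc1cc(=O)cc(C(F)(F)F)o1`. On the substituted carbon at ketene carbon path, `C[C:8](=[O:5])[CH:9]=[C:3]=[O:2].FC(F)(F)[C:6]#[CH:7]>>C[c:8]1[o:5][cH:7][c:6](C(F)(F)F)[c:3](=[O:2])[cH:9]1`, O5-C7 forms and C3-C6 forms, and the trifluoromethyl group ends up next to the carbon bearing O2 in `C[c:8]1[cH:9][c:3](=[O:2])[c:6](C(F)(F)F)[cH:7][o:5]1`. The rest of the change is shared: on each path C8-C9 rises to a double bond, C6-C7 drops to a double bond, O5-C8 drops to a single bond and C9-C3 drops to a single bond.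

Here is what the drawings leave open. How far have the new bonds come at each transition state? How evenly do the two bonds of a pair form? And which orientation has the smaller barrier, and by how much?

For these we need a calculation. Take the pairing of O5 with C6 and of C3 with C7. The optimised saddle point has O5-C6 at 2.10 Å and C3-C7 at 2.20 Å at the transition state of the substituted carbon at acyl oxygen path. To go from distances to progress, we need one convention: the bond orders are of Wiberg's kind, in the IAO basis, at B3LYP-D3(BJ)/def2-SVP. In those terms, on average the two forming bonds stand at 22% of their change in bond order at the transition state of the substituted carbon at acyl oxygen path. This structure has a synchronicity of 0.91 at the transition state of the substituted carbon at acyl oxygen path.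

Now turn to the opposite pairing, O5 with C7 and C3 with C6. Its saddle point shows O5-C7 at 2.07 Å and C3-C6 at 2.24 Å at the transition state of the substituted carbon at ketene carbon path. Here, on average the two forming bonds stand at 23% of their change in bond order. This structure comes with a synchronicity of 1.00 at the transition state of the substituted carbon at ketene carbon path.

Next we come to the heights of the two saddle points. For all the energies from here on, the level is ωB97M-V/def2-TZVP//B3LYP-D3(BJ)/def2-SVP in the gas phase and the energies are given in electronic energy, unless something else is named; a barrier is counted from the separated molecules. Now the answer to your question about the two orientations: going from the substituted carbon at acyl oxygen path to the substituted carbon at ketene carbon path lowers the barrier in electronic energy above the separated molecules at ωB97M-V/def2-TZVP//B3LYP-D3(BJ)/def2-SVP in the gas phase by 1.3 kcal/mol, from 22.7 kcal/mol to 21.4 kcal/mol. With those two barriers in hand, the substituted carbon at ketene carbon path is favoured over the substituted carbon at acyl oxygen path, of the paths computed.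

Let us now lay the two saddle points side by side, one question at a time. How far have the forming bonds come in each? The mean share of their change in bond order that the two forming bonds have made at the transition state of the substituted carbon at acyl oxygen path, 22%, and that at the transition state of the substituted carbon at ketene carbon path, 23%, are about the same. How evenly do they form? The synchronicity at the transition state of the substituted carbon at ketene carbon path, 1.00, is larger than that at the transition state of the substituted carbon at acyl oxygen path, 0.91. Looking closer at the second pair, at the transition state of the substituted carbon at ketene carbon path, C3-C6 and O5-C7 are about equally far along. Where do the saddle points stand along their paths? The transition state is early in both paths.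

And what about the two products? The reaction energy in electronic energy between the separate, relaxed molecules of the two sides at ωB97M-V/def2-TZVP//B3LYP-D3(BJ)/def2-SVP in the gas phase on the substituted carbon at acyl oxygen path, -60.3 kcal/mol, is higher than that on the substituted carbon at ketene carbon path, -61.8 kcal/mol.

One comparison remains, at the level of the geometries. Finally, the barrier in electronic energy above the separated molecules at B3LYP-D3(BJ)/def2-SVP in the gas phase on the substituted carbon at acyl oxygen path, 14.7 kcal/mol, and that on the substituted carbon at ketene carbon path, 13.8 kcal/mol, are about the same.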